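Start with the reactant as drawn, `C1COC([C@H:5]([CH:1]=[CH2:3])[O:2][C:9]#[N:6])O1`. Its stereocentre C5 carries four different things: a hydrogen, the oxygen O2, the vinyl carbon C1 and a carbon of a dioxolane ring. That ring has five atoms, two of them oxygens, and the ring carbon joined to C5 sits between those two oxygens. C5 therefore stands right next to an acetal carbon. O2 is bonded to C9, and C9 is triple-bonded to N6, which makes the group on C5 a cyanate attached through its oxygen. On the other side of C5, C1 is double-bonded to C3, a terminal methylene end.

What can the nitrogen reach? Counting from N6 through C9, O2, C5 and C1 to C3 gives six atoms, so N6 and C3 can meet and the reacting atoms can form a ring of six at the transition state. The new bond is N6-C3, and the bond that is lost is O2-C5. Four further bonds change around that ring. C5-C1 rises to a double bond, C1-C3 drops to a single bond, C9-O2 rises to a double bond, and N6-C9 drops from triple to double.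

Which ways are open? The new double bond C5-C1 has a substituent at each end: the dioxolane ring on C5 and the methylene C3 on C1. That allows two products with the same connectivity, `O=C=NC/C=C/C1OCCO1` on the E-alkene path and `O=C=NC/C=C\C1OCCO1` on the Z-alkene path. Both paths make and break the same bonds, and both begin from the same reactant. They differ in the alkene geometry alone.

The forecaster reasoned that the dioxolane ring would sit pseudo-equatorial on the E-alkene path. It reasoned that the same ring would sit pseudo-axial on the Z-alkene path and would point toward the cyanate arm. The forecaster judged that this placement would carry an energy penalty. The forecaster expected that the penalty would outweigh any slight attraction between the acetal oxygens and the cyanate carbon. The forecaster expected that the E-alkene path would have the lower barrier. The forecaster also guessed a figure for the gap between the two barriers.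

Barriers are counted from the reactant at its lowest located minimum; unless something else is named they are given in electronic energy, in the gas phase, at ωB97M-V/def2-TZVP//B3LYP-D3(BJ)/def2-SVP. The blind forecast that the E-alkene path would have the lower barrier holds: the barrier in electronic energy above the reactant at its lowest located minimum at ωB97M-V/def2-TZVP//B3LYP-D3(BJ)/def2-SVP in the gas phase on the Z-alkene path, 19.7 kcal/mol, is higher than that on the E-alkene path, 18.0 kcal/mol. Now the size of the gap. The blind forecast of 2.5 kcal/mol for the gap by which the E-alkene path would lie below the other, both barriers taken in electronic energy above the reactant at its lowest located minimum at ωB97M-V/def2-TZVP//B3LYP-D3(BJ)/def2-SVP in the gas phase, came out 0.8 kcal/mol too large, which counts as a hit.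

In the calculation, the barrier in electronic energy above the reactant at its lowest located minimum at ωB97M-V/def2-TZVP//B3LYP-D3(BJ)/def2-SVP in the gas phase of the E-alkene path lies 1.7 kcal/mol below that of the Z-alkene path. The E-alkene path is favoured over the Z-alkene path, of the paths computed.

What do the two transition states look like? Each has the same ring of six reacting atoms: O2, C9, N6, C3, C1 and C5. The question there is how far the breaking bond and the forming bond have each come. Bond orders are Wiberg bond orders in the IAO basis, at B3LYP-D3(BJ)/def2-SVP.

Take the E-alkene path. At the E-alkene transition state, O2-C5 is further along than N6-C3.

The Z-alkene path comes next. At the Z-alkene transition state, O2-C5 is further along than N6-C3.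

Set side by side, the two paths are about the same in the mean share of their change in bond order that the two forming and breaking bonds have made, the share of its change in bond order that N6-C3 has made, the share of its change in bond order that O2-C5 has made and the synchronicity, all at the transition state.

What of the two products themselves? Each holds the isocyanate group on C3 and the dioxolane ring on C5, with the two alkene geometries as the one difference. For this pair, the reaction energy in electronic energy between the separate, relaxed molecules of the two sides at ωB97M-V/def2-TZVP//B3LYP-D3(BJ)/def2-SVP in the gas phase on the Z-alkene path, -26.0 kcal/mol, and that on the E-alkene path, -26.3 kcal/mol, are about the same.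

One further pair of barriers remains to be set beside each other. The barrier in electronic energy above the reactant at its lowest located minimum at B3LYP-D3(BJ)/def2-SVP in the gas phase on the Z-alkene path, 14.8 kcal/mol, and that on the E-alkene path, 13.9 kcal/mol, are about the same.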